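`CS[C:4](=[S:5])[O:2][CH2:1][CH2:8]O[Si](C)(C)C`

A ring of six atoms, H8, C8, C1, O2, C4 and S5, contains every bond that is made or broken in this step: `CS[C:4](=[S:5])[O:2][CH2:1][CH2:8]O[Si](C)(C)C>>CS[C:4]([SH:5])=[O:2].C[Si](C)(C)O[CH:8]=[CH2:1]`. The step drawn here, read from left to right, is a Chugaev elimination. On the left stands one molecule, `CS[C:4](=[S:5])[O:2][CH2:1][CH2:8]O[Si](C)(C)C`, a xanthate ester in which a two-carbon chain links O2 to a trimethylsilyloxy group. C4 is its thiocarbonyl carbon, double-bonded to S5 and single-bonded to O2, and it carries a methylthio group. C1 is the methylene carbon attached to O2, and C8 is the adjacent carbon, which holds H8 and the trimethylsilyloxy group. On the right stand two molecules. One is `CS[C:4](=[O:2])[SH:5]`, in which C4 is a carbonyl carbon, O2 is its carbonyl oxygen and S5 is a thiol sulfur bearing the former H8. The other is `[CH2:1]=[CH:8]O[Si](C)(C)C`, a trimethylsilyl vinyl ether in which C8 and C1 are the two alkene carbons. The H8-S5 bond is new on the product side. H8-C8 and C1-O2 are gone, and these two broken bonds lie at adjacent carbons. C8-C1 rises to a double bond, O2-C4 rises to a double bond, and C4-S5 drops to a single bond. For both reaction energies the reactant side's energy is taken off the product side's: a difference between the separate, relaxed molecules of the two sides; throughout this class one molecule becomes two; the geometries, the harmonic frequencies and the energies all come from one level, B3LYP-D3(BJ)/def2-SVP in the gas phase. The correction of this step is -5.3 kcal/mol: its reaction energy is 9.5 kcal/mol in electronic energy and 4.2 kcal/mol with zero-point energy. The correction is a change in zero-point energy, the energy that every vibration keeps even at absolute zero: one molecule ends as two, so some vibrations have turned into free motion, and the product side holds less zero-point energy. Across all classes, over 8,144 computed steps in which one molecule becomes two (none larger than 24 non-hydrogen atoms), the correction has a median of -3.8 kcal/mol, and four in five lie between -5.0 kcal/mol and -2.4 kcal/mol; without a class to go by, the estimate is the electronic reaction energy less 3.8 kcal/mol, give or take 1.4 kcal/mol. In this one class 152 steps are counted: median correction -5.0 kcal/mol, four fifths of them between -5.5 kcal/mol and -4.5 kcal/mol; this step lies inside that range. To estimate the reaction energy with zero-point energy of a further step of this class, take 5.0 kcal/mol off its electronic reaction energy and allow 0.5 kcal/mol, as far as that range reaches from the median; it is the correction's spread that the margin measures: how accurate the reaction energy is at this level is another matter. On this step the coarser rule gives 5.7 kcal/mol against 4.2 kcal/mol computed: 1.5 kcal/mol apart, outside the coarser rule's margin of 1.4 kcal/mol. The class's rule, worked likewise: 9.5 kcal/mol less 5.0 kcal/mol gives 4.5 kcal/mol, 0.3 kcal/mol from the computed 4.2 kcal/mol, inside the class's margin of 0.5 kcal/mol; on this step the class's rule is the closer of the two.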